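A: The forecaster's first thought on seeing `C=[C:8]=[C:2](C)[NH:9][CH3:5]` and `[H]/[N:9]=[C:2](\C)[C:8](=C)[CH3:5]` was of a methyl group that would have to be handed over a short frame. In the drawn structures the methyl carbon C5 sits on N9 in the reactant and on C8 in the product.

B: What else changes in the drawings?

A: C5-N9 breaks and C5-C8 forms. C2-C8 drops to a single bond, and C2-N9 rises to a double bond. The reacting atoms C5, N9, C2 and C8 make a ring of four atoms at the transition state.

B: How did the forecaster get from there to a barrier?

A: The forecaster reasoned that a saturated methyl group is a poor migrating group, since it was thought to have no orbital that could support a bridging arrangement. It reasoned that a shift of this kind over so short a frame is electronically disfavoured, so the barrier was expected to be high. The forecaster thought that the imine and the conjugated alkene of the product would take something off that height.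

B: And the geometry?

A: Both partial bonds were expected to be strongly stretched. The forecaster argued that nitrogen is the better leaving partner and that the bond to nitrogen is the shorter one in the reactant, so the forming bond to carbon should be the longer of the two at the saddle point. The forecaster pictured both bonds as about equally changed, so it guessed a central transition state, even though it thought the product considerably the more stable side.

The energies are electronic energies at B3LYP-D3/TZVP in the gas phase, each side as the set optimised it: the energies and the saddle point come from the RGD1 data set, which assigned the saddle point to this reaction with a trained classifier and reports no path followed from it at a DFT level. Ours are the bond orders (Wiberg, IAO basis) and the IAO charges, at B3LYP-D3(BJ)/def2-SVP on the set's geometries. The set lists the step the other way round, so the barrier at the set's level is counted from the set's energies of the saddle point and of the side told here as the reactant.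

B: Geometry before energies, please. Where does the methyl carbon stand with respect to nitrogen?

A: The optimised saddle point has C5-N9 measuring 2.07 Å at the transition state. The forecast of 2.05 Å for C5-N9 is 0.02 Å shorter than the calculated value and counts as a hit.

B: And toward C8?

A: There the structure shows C5-C8 measuring 2.34 Å. On that distance, the forecast of 2.15 Å for C5-C8 is 0.19 Å shorter than the calculated value.

B: What do the bond orders say about the two bonds to C5?

A: They come out as C5-N9 with a bond order of 0.45 and C5-C8 with a bond order of 0.45. In shares of the change, C5-N9 has made 56% of its change in bond order, and C5-C8 has made 43% of its change in bond order.

B: The frame of the ring?

A: The analysis gives C2-C8 with a bond order of 1.26 and C2-N9 with a bond order of 1.62.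

B: And the two bonds to C5 as a pair?

A: On average the two forming and breaking bonds stand at 49% of their change in bond order. As to the position of the saddle point, the blind forecast that the transition state would be central holds: the transition state is central.

B: Now the energies. How do the two sides compare?

A: The calculation finds a reaction energy of -24.4 kcal/mol. For the way back there is a reverse barrier above the product that comes to 99.4 kcal/mol.

B: And forward?

A: The forward step has a 75.0 kcal/mol barrier above the reactant. Here the blind forecast of 48.0 kcal/mol for the barrier lies 27.0 kcal/mol under the calculated value.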